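Student: Take this step, `N#Cc1ccc(/[N:9]=[CH:7]/[O:2][c:4]2ccccc2)cc1>>N#Cc1ccc([N:9]([CH:7]=[O:2])[c:4]2ccccc2)cc1`: which bonds change, and how high is the barrier?

Tutor: Let us take it slowly and begin with what is drawn. O2 carries the phenyl ring through the ring carbon C4, and O2 is also bonded to C7. C7 bears one hydrogen and a double bond to N9. N9 carries the second benzene ring, which has a cyano group para to N9. On the other side of the arrow, N9 holds both rings and C7, and C7 is a formyl carbon with a double bond to O2. The phenyl ring has moved from O2 to N9.

As drawn, from left to right, this step is a Chapman rearrangement.

Reading the two sides against each other, C4-N9 forms and C4-O2 breaks. In the drawing, O2-C7 rises to a double bond and C7-N9 drops to a single bond.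

Before any number, here is what a forecaster would make of these structures. From the drawing one would expect N9 to attack C4 as C4-O2 gives way. The forecaster reasoned that C4 would not be especially electrophilic with no activating group on its ring. It reasoned that the cyano group would make N9 a poorer nucleophile. Both effects should add to the barrier. The forecaster reasoned that an attack of this kind should have C4-N9 changing ahead of C4-O2. It expected a transition state near the middle of the path. It thought the path would run in a single stage with no minimum between its ends.

Now we walk the path from the reactant end toward the product end, and two conventions come first. Unless something else is named, an energy here is an electronic energy at B3LYP-D3(BJ)/def2-SVP in the gas phase, and a barrier is counted from the minimum at the reactant end of the path. The bond orders are of Wiberg's kind, in the IAO basis and the charges are IAO charges.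

Where does the transition state lie? The transition state comes at 44% of the stretch of the path in which the bonds change. Look at C4-N9 and C4-O2 there: at 44% of the stretch of the path in which the bonds change the electronic energy at B3LYP-D3(BJ)/def2-SVP in the gas phase is 45.0 kcal/mol above the minimum at the reactant end of the path, with C4-N9 at 1.93 Å (bond order 0.45), C4-O2 at 1.82 Å (0.49). The blind forecast that the transition state would be central holds: the two forming and breaking bonds have made 47% of their change in bond order at the transition state, on average: by that measure (under 40% early, over 60% late) it is central; where it lies on the way, in per cent of the stretch, is another measure.

Do the two bonds change together, or one after the other? At the transition state, C4-O2 and C4-N9 are about equally far along. Along the stretch, C4-N9 is half changed at 48% of the stretch of the path in which the bonds change, and C4-O2 is half changed at 45% of that stretch. On the sequence of these two bonds, the blind forecast that C4-N9 would change before C4-O2 along the path stays open: the calculation does not settle it. The forecast that the path would run in one stage holds: the path has a single stage.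

How high is the climb, then? The climb comes out as a barrier of 46.9 kcal/mol in electronic energy above the minimum at the reactant end of the path at ωB97M-V/def2-TZVP//B3LYP-D3(BJ)/def2-SVP in the gas phase. The path's own barrier is a barrier of 45.0 kcal/mol in electronic energy above the minimum at the reactant end of the path at B3LYP-D3(BJ)/def2-SVP in the gas phase. The blind forecast of 40.0 kcal/mol for the barrier in electronic energy above the minimum at the reactant end of the path at B3LYP-D3(BJ)/def2-SVP in the gas phase lies 5.0 kcal/mol under the calculated value.

Next, turn again to C4-N9 and C4-O2: at 75% of the stretch of the path in which the bonds change the electronic energy at B3LYP-D3(BJ)/def2-SVP in the gas phase is 26.5 kcal/mol above the minimum at the reactant end of the path, with C4-N9 at 1.69 Å (bond order 0.82), C4-O2 at 2.10 Å (0.12). The point at 75% of that stretch is not the path's end: its energy stands 43.0 kcal/mol above the minimum at the product end of the path. The step has a -16.5 kcal/mol reaction energy in electronic energy between the minima at the two ends of the path at B3LYP-D3(BJ)/def2-SVP in the gas phase.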